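I start with what the forecaster could see. It had the two drawn structures, the list of bonds that change, the level and the medium. It had no number of the calculation. I put myself in the same place and read the structures.

The reactant is `CC(C)O[CH2:6]/[CH:7]=[CH:5]\[CH:1]=[CH2:8]`. C6 is a saturated carbon. It carries the isopropoxy oxygen and H6. From C6 the chain runs through C7, C5 and C1 to the terminal C8. The product is `CC(C)O/[CH:6]=[CH:7]\[CH:5]=[CH:1]/[CH3:8]`. The former H6 now sits on C8, which has turned into a methyl group. I go through the bonds one at a time. H6-C6 breaks. H6-C8 forms. C6-C7 rises to a double bond. C7-C5 drops to a single bond. C5-C1 rises to a double bond. C1-C8 drops to a single bond. The oxygen stays on C6 throughout.

Now the forecast. The forecaster pictured a hydrogen shared between the two end carbons in a single cyclic passage. It reasoned that the parent shift of this kind would cost a lot, since the hydrogen would have to bridge two distant carbons. The forecaster thought that the oxygen lone pair next to C6 should steady that carbon on the way and trim the barrier somewhat. It expected the locking of the flexible chain and of the isopropoxy group to add to the free energy of activation. The forecaster argued that the product should be the more stable side, because the oxygen would end up on a carbon of the conjugated system. From that it concluded that the transition state should lie toward the reactant side. The breaking bond was expected to be still fairly short, and the forming bond was expected to be the longer of the two.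

I turn to the geometry of the saddle point. It is a proper one, with a single imaginary frequency of 1572i cm-1. I take the new bond to hydrogen. The optimised structure has an H6-C8 distance of 1.43 Å at the transition state. On this length, the forecast of 1.50 Å for H6-C8 is 0.07 Å longer than the calculated value and counts as a hit. Then the old bond to hydrogen. At the start of the path I find an H6-C6 distance of 1.10 Å at the reactant end of the path. The saddle point shows an H6-C6 distance of 1.43 Å at the transition state. The forecast of 1.40 Å for H6-C6 is 0.03 Å shorter than the calculated value and counts as a hit.

Next question: how far have the two bonds come? I need a convention here: the charges are IAO charges and the bond orders are of Wiberg's kind, in the IAO basis, at B3LYP-D3(BJ)/def2-SVP. For the forming bond, H6-C8 has covered 48% of the way to its product bond order at the transition state. For the breaking bond, H6-C6 has covered 51% of the way to its product bond order. As an overall measure, the two forming and breaking bonds have made 50% of their change in bond order on average. Concerning the place of the saddle point on the path, the blind forecast that the transition state would be early does not hold: the transition state is central.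

What remains is the energy. A word on the bookkeeping: unless something else is named, an energy here is a free energy (low modes after Grimme, 1 M) at M06-2X/def2-TZVP on geometries from B3LYP-D3(BJ)/def2-SVP in the gas phase, and a barrier is counted from the reactant at its lowest located minimum. For the two sides, the calculation finds a reaction energy of -7.7 kcal/mol in free energy (low modes after Grimme, 1 M) between the separate, relaxed molecules of the two sides at M06-2X/def2-TZVP//B3LYP-D3(BJ)/def2-SVP in the gas phase. I look at one other functional for the climb, which yields a barrier in free energy (low modes after Grimme, 1 M) above the reactant at its lowest located minimum at B3LYP-D3(BJ)/def2-SVP in the gas phase that comes to 32.9 kcal/mol. The climb I want is a barrier in free energy (low modes after Grimme, 1 M) above the reactant at its lowest located minimum at M06-2X/def2-TZVP//B3LYP-D3(BJ)/def2-SVP in the gas phase that comes to 37.1 kcal/mol. For this height, the blind forecast of 33.0 kcal/mol for the barrier in free energy (low modes after Grimme, 1 M) above the reactant at its lowest located minimum at M06-2X/def2-TZVP//B3LYP-D3(BJ)/def2-SVP in the gas phase lies 4.1 kcal/mol under the calculated value.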